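In `COC[C:10]1=[C:7](C)[C@:1]2(C)[N:3]=[N:8][C@H:2]1[N:6]=[N:9]2>>COC[c:10]1[cH:2][n:8][n:3][c:1](C)[c:7]1C.[N:6]#[N:9]`, the bridgehead C1 carries a methyl group and is bonded to C7, which carries a second methyl group; the bridgehead C2 carries a hydrogen and is bonded to C10, which carries the methoxymethyl group. The step drawn here, read from left to right, is a retro-Diels-Alder loss of dinitrogen from the bicyclic adduct of an azine and an alkyne. The reactant `COC[C:10]1=[C:7](C)[C@:1]2(C)[N:3]=[N:8][C@H:2]1[N:6]=[N:9]2` has a bicyclic skeleton of eight ring atoms, in which three two-atom bridges link C1 and C2: C7-C10, N8-N3 and N9-N6, each drawn as a double bond. Two bonds break, C1-N9 and N6-C2, and the bridge N9-N6 leaves as `N#N`, its two nitrogens now joined by a triple bond. The other product is `COC[c:10]1[cH:2][n:8][n:3][c:1](C)[c:7]1C`, a newly aromatic six-membered ring of C1, C7, C10, C2, N8 and N3 with two adjacent ring nitrogens. In this ring C1-N3, C1-C7, C2-N8 and C2-C10 gain double-bond character. Outside the ring, C1 now bears only its methyl group and C2 only its hydrogen. Electronic energies in the gas phase, barriers from the reactant at its lowest located minimum; both levels on geometries from B3LYP-D3(BJ)/def2-SVP. The barrier of this step: 2.1 kcal/mol at B3LYP-D3(BJ)/def2-SVP; 3.4 kcal/mol at ωB97M-V/def2-TZVP; the move, +1.3 kcal/mol. Computed alike, 54 steps of its class show a median move of +0.9 kcal/mol; the middle eight tenths reach from +0.7 kcal/mol to +1.1 kcal/mol: this step lies over the upper end of that span. The rule to carry over to a next step of this class computed alike: barrier at B3LYP-D3(BJ)/def2-SVP plus the class's median gives the barrier at ωB97M-V/def2-TZVP, within 0.2 kcal/mol for eight of ten or more of the steps counted. For this step the sum of 2.1 kcal/mol and the median is 3.0 kcal/mol; the barrier at ωB97M-V/def2-TZVP is 3.4 kcal/mol, 0.4 kcal/mol away, outside the allowance; without the median the distance is 1.3 kcal/mol. This step is itself among the 54 steps counted.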